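`C/[N:9]=[C:8](\C(F)(F)F)[O:1][c:3]1ccccc1`

Both molecules carry a phenyl ring on O1 and a methyl group on N9, and O1 and N9 are both joined to C8. The one difference lies on C8: a trifluoromethyl group in `C/[N:9]=[C:8](/[O:1][c:3]1ccccc1)C(F)(F)F`, a 3,5-difluorophenyl ring in `C/[N:9]=[C:8](/[O:1][c:3]1ccccc1)c1cc(F)cc(F)c1`. In each molecule the ring carbon C3 moves from O1 to N9. C3-N9 forms, C3-O1 breaks, O1-C8 rises to a double bond and C8-N9 drops to a single bond, giving the amides `C[N:9]([C:8](=[O:1])C(F)(F)F)[c:3]1ccccc1` and `C[N:9]([C:8](=[O:1])c1cc(F)cc(F)c1)[c:3]1ccccc1`. The varied group therefore stands on C8, next to both atoms between which C3 travels, and the migrating ring is the same in the two members.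

The forecaster pictured N9 attacking C3 as a nucleophile. It reasoned that the group on C8 would act mainly through the nucleophilicity of N9. It argued that a strong inductive acceptor directly on C8 would pull density away from the nitrogen lone pair and hamper that attack. The forecaster thought the trifluoromethyl group would be such an acceptor, with no conjugation to spread charge. The 3,5-difluorophenyl ring was thought to withdraw as well, with remote fluorines and a ring that could conjugate with the double bond to N9. The forecaster judged help for the departing oxygen from the trifluoromethyl group to be the weaker argument. It expected the 3,5-difluorophenyl member to have the lower barrier, and it also guessed the size of the gap between the two members.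

What follows is electronic energy at ωB97M-V/def2-TZVP on geometries from B3LYP-D3(BJ)/def2-SVP in the gas phase wherever nothing else is named, with each barrier counted from the reactant at its lowest located minimum. The blind forecast that the 3,5-difluorophenyl member would have the lower barrier holds: the barrier in electronic energy above the reactant at its lowest located minimum at ωB97M-V/def2-TZVP//B3LYP-D3(BJ)/def2-SVP in the gas phase for the trifluoromethyl member, 43.6 kcal/mol, is higher than that for the 3,5-difluorophenyl member, 41.2 kcal/mol. In the calculation, the barrier in electronic energy above the reactant at its lowest located minimum at ωB97M-V/def2-TZVP//B3LYP-D3(BJ)/def2-SVP in the gas phase of the trifluoromethyl member lies 2.4 kcal/mol above that of the 3,5-difluorophenyl member. The blind forecast of 3.0 kcal/mol for the gap by which the 3,5-difluorophenyl member would lie below the other, both barriers taken in electronic energy above the reactant at its lowest located minimum at ωB97M-V/def2-TZVP//B3LYP-D3(BJ)/def2-SVP in the gas phase, came out 0.6 kcal/mol too large, which counts as a hit.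

For the transition states, the bond orders are of Wiberg's kind, in the IAO basis, at B3LYP-D3(BJ)/def2-SVP. Beside C8 stands N9, the atom where C3-N9 forms. The two members are about the same in the mean share of their change in bond order that the two forming and breaking bonds have made and the share of its change in bond order that C3-N9 has made, all at the transition state. The breaking bond is C3-O1, at O1, the other neighbour of C8. The share of its change in bond order that C3-O1 has made at the transition state of the 3,5-difluorophenyl member, 42%, is smaller than that at the transition state of the trifluoromethyl member, 49%. Within the trifluoromethyl member, at the transition state of the trifluoromethyl member, C3-O1 and C3-N9 are about equally far along. On how evenly the bonds change, the synchronicity at the transition state of the trifluoromethyl member, 0.97, is larger than that at the transition state of the 3,5-difluorophenyl member, 0.91. As for the place of the saddle point on the path, the transition state is central in both members. The step ends at the amide, and the reaction energy in electronic energy between the separate, relaxed molecules of the two sides at ωB97M-V/def2-TZVP//B3LYP-D3(BJ)/def2-SVP in the gas phase for the trifluoromethyl member, -21.6 kcal/mol, is lower than that for the 3,5-difluorophenyl member, -20.5 kcal/mol. The geometry level has its own pair of barriers: the barrier in electronic energy above the reactant at its lowest located minimum at B3LYP-D3(BJ)/def2-SVP in the gas phase for the 3,5-difluorophenyl member, 40.3 kcal/mol, is lower than that for the trifluoromethyl member, 43.7 kcal/mol.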